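At the reactant end of the path the two molecules are still separate. One is an aryl azide, `[N-]=[N+]=Nc1ccc(C(F)(F)F)cc1`; the other is `C=C=C`, a chain of three carbon atoms held by two double bonds. The reaction as drawn, with the reacting atoms labelled, is `FC(F)(F)c1ccc([N:3]=[N+:4]=[N-:2])cc1.C=[C:8]=[CH2:5]>>C=[C:8]1[N:3](c2ccc(C(F)(F)F)cc2)[N:4]=[N:2][CH2:5]1`.

The step drawn here, read from left to right, is a 1,3-dipolar cycloaddition of an azide to an alkene.

Read the azide from its aryl end. N3 carries the benzene ring, and that ring bears the trifluoromethyl group at the position opposite N3. N4 is the central nitrogen, with the formal positive charge, and N2 is the terminal nitrogen, with the formal negative charge. In the three-carbon chain, C8 is the central atom and C5 is one of the two methylene ends. The other methylene end carries no label and stays doubly bound to C8 in the drawn product.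

Two bonds form, N3-C8 and N2-C5, and they close a ring of five atoms: N3, N4, N2, C5 and C8. N3-N4 drops to a single bond, and C8-C5 drops to a single bond. In the drawn product, C5 is a ring methylene between N2 and C8, and the aryl ring sits on N3, next to C8.

What follows is electronic energy at B3LYP-D3(BJ)/def2-SVP in the gas phase, with each barrier counted from the complex of the two partners, wherever nothing else is named. By bond order is meant the Wiberg bond order in the IAO basis.

How far apart are N3 and C8, and N2 and C5, at a point near the start of the stretch in which the bonds change, and what is the energy there? The point at 2% of the stretch of the path in which the bonds change has an electronic energy at B3LYP-D3(BJ)/def2-SVP in the gas phase of 12.6 kcal/mol above the complex of the two partners, with 2.56 Å for N3-C8 (bond order 0.05), 2.54 Å for N2-C5 (0.06).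

Where does the transition state lie? 37% of the stretch of the path in which the bonds change lies before the transition state.

How high does the path reach there? The climb comes out as a barrier that comes to 21.3 kcal/mol in electronic energy above the complex of the two partners at B3LYP-D3(BJ)/def2-SVP in the gas phase. Beside it stands a barrier that comes to 25.7 kcal/mol in electronic energy above the complex of the two partners at ωB97M-V/def2-TZVP//B3LYP-D3(BJ)/def2-SVP in the gas phase.

How far have the bond changes come at the transition state? Judged by how far the bond changes have come at the transition state, 30% on average (under 40% early, over 60% late), the transition state is early; the per cent of the stretch says where it lies on the way, which is another measure. Along the path the bonds change in one stage.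

Which lengths and bond orders do N3-C8 and N2-C5 show on the other side of the transition state? The point at 51% of the stretch of the path in which the bonds change has an electronic energy at B3LYP-D3(BJ)/def2-SVP in the gas phase of 18.7 kcal/mol above the complex of the two partners, with 2.06 Å for N3-C8 (bond order 0.44), 1.99 Å for N2-C5 (0.56).

From the point at 51% of that stretch the energy has 54.1 kcal/mol yet to fall to the minimum at the product end of the path. The calculation gives a reaction energy of -35.4 kcal/mol in electronic energy between the minima at the two ends of the path at B3LYP-D3(BJ)/def2-SVP in the gas phase.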